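`C[CH:5]([O:4]O)[CH2:7][C:3](=O)O`

A hydroperoxy group sits on C5, C3 is the carbon of a carboxyl group, and the methylene carbon C7 stands between them in the step `C[CH:5]([O:4]O)[CH2:7][C:3](=O)O>>C[CH:5]=[CH2:7].O=[C:3](O)[O:4]O`. A carbon-oxygen bond forms, a carbon-carbon bond breaks, a carbon-oxygen bond breaks and a carbon-carbon single bond becomes a double bond: this step and the other members of its class, steps that start from one molecule, taken from two public data sets and computed anew, share this pattern of bonds. In the steps of one class the same bonds change and the same ones share an atom; the members have at most 10 non-hydrogen atoms.

What is the reactant? It is `C[CH:5]([CH2:7][C:3](=O)O)[O:4]O`, a single open-chain molecule, a four-carbon acid with a hydroperoxy group on its chain. C5 bears a methyl group, one hydrogen, O4 and C7. O4 is the inner oxygen of the hydroperoxy group, bonded to C5 and to the outer oxygen, which carries a hydrogen. C7 bears two hydrogens and links C5 to C3. C3 bears a carbonyl oxygen and a hydroxyl group.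

Which bonds change? C7-C3 breaks and C5-O4 breaks, C3-O4 forms, and C5-C7 rises to a double bond. At the saddle point, C3, O4, C5 and C7 form a ring of four atoms.

What is new in the products? There are two molecules. `[CH2:7]=[CH:5]C`, propene, has the new double bond between C5 and C7. In `O=[C:3](O)[O:4]O`, C3 bears the hydroperoxy group in place of C7.

One level throughout, B3LYP-D3(BJ)/def2-SVP, gas phase, geometries and harmonic frequencies included; in this class one molecule passes through the saddle point; each barrier is taken from the minimum at the reactant end of the path. At absolute zero the vibrations still hold energy, the zero-point energy; its change up to the saddle point corrects the electronic barrier. A correction of -3.3 kcal/mol leads from this step's barrier of 59.1 kcal/mol in electronic energy to 55.8 kcal/mol with zero-point energy. 325 steps of the class are counted: their median correction is -3.1 kcal/mol, and four of five run from -4.3 kcal/mol to -2.0 kcal/mol; this step's correction lies inside that range. For a further step of the class: its electronic barrier less 3.1 kcal/mol, margin 1.2 kcal/mol: enough in at least four of five counted steps. Here: 59.1 kcal/mol less 3.1 kcal/mol leaves 56.0 kcal/mol, against 55.8 kcal/mol computed: 0.2 kcal/mol apart, inside the margin.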